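`Cl[C:6]1=[CH:2][C@H:3]([SiH3:8])[CH:9]=[CH:1]1`

A silyl group sits on C3, the one saturated carbon of a five-membered ring. C3 is flanked by C2 and C9, and the chlorine stands on C6, which is joined to C2 and C1. The step is drawn as `Cl[C:6]1=[CH:2][C@H:3]([SiH3:8])[CH:9]=[CH:1]1>>Cl[C:6]1=[CH:1][C@@H:9]([SiH3:8])[CH:3]=[CH:2]1`.

The step drawn here, read from left to right, is a [1,5]-sigmatropic shift of a silyl group around a cyclopentadiene ring.

Which bonds must change? Si8-C3 breaks and Si8-C9 forms. C3-C2 rises to a double bond, C1-C6 rises to a double bond, C9-C1 drops to a single bond and C6-C2 drops to a single bond. The drawn product carries the silyl group on C9, the saturated carbon there.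

How should the two ends compare? The forecaster reasoned that the chlorine-bearing C6 keeps a double bond on both sides and stands one atom from the saturated carbon in both. The forecaster concluded that the two isomers would be nearly degenerate.

How high should the climb be? The forecaster pictured a nearly symmetric saddle point with silicon bridging two ring carbons. It reasoned that the barrier would lie near the usual value for a silyl migration on this ring. The forecaster argued that the chlorine would stabilise the partial negative charge on the ring carbons and bring the barrier slightly under that value.

Now to the calculation. The level is ωB97M-V/def2-TZVP//B3LYP-D3(BJ)/def2-SVP in the gas phase and the energies are given in electronic energy, unless something else is named; a barrier is counted from the reactant at its lowest located minimum. The step faces a barrier of 13.1 kcal/mol in electronic energy above the reactant at its lowest located minimum at ωB97M-V/def2-TZVP//B3LYP-D3(BJ)/def2-SVP in the gas phase. For the height of the saddle point, the blind forecast of 13.0 kcal/mol for the barrier in electronic energy above the reactant at its lowest located minimum at ωB97M-V/def2-TZVP//B3LYP-D3(BJ)/def2-SVP in the gas phase lies 0.1 kcal/mol under the calculated value and counts as a hit.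

What does the climb come to in other kinds of energy? Zero-point energy comes in next, giving a barrier of 12.9 kcal/mol in electronic energy with zero-point energy above the reactant at its lowest located minimum at ωB97M-V/def2-TZVP//B3LYP-D3(BJ)/def2-SVP in the gas phase. Enthalpy gives a barrier of 12.5 kcal/mol in enthalpy above the reactant at its lowest located minimum at ωB97M-V/def2-TZVP//B3LYP-D3(BJ)/def2-SVP in the gas phase.

The standard state of a dissolved species is the reference concentration to which its free energy is referred, in place of a reference pressure for a gas. The free energy on that footing comes to a barrier of 13.6 kcal/mol in free energy (harmonic, 1 M) above the reactant at its lowest located minimum at ωB97M-V/def2-TZVP//B3LYP-D3(BJ)/def2-SVP in the gas phase.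

What do other levels make of the same structures? Keeping the structures of the saddle point and of the minima on both sides as B3LYP-D3(BJ)/def2-SVP gave them, the barrier in electronic energy above the reactant at its lowest located minimum in the gas phase is 14.5 kcal/mol at B3LYP-D3(BJ)/def2-SVP, 14.9 kcal/mol at B3LYP/6-31G(d), 12.5 kcal/mol at M06-2X/6-31G(d), 14.5 kcal/mol at ωB97X-D/def2-SVP and 13.1 kcal/mol at ωB97M-V/def2-TZVP.

Last comes the surrounding medium. Going from the gas phase to the SMD (solvation model based on density) continuum model of acetonitrile at B3LYP-D3(BJ)/def2-SVP, in electronic energy, moves the barrier, counted from the reactant at its lowest located minimum, by 0.5 kcal/mol, which counts as about the same.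

Where does the step lead? The path comes to a reaction energy of 0.0 kcal/mol in electronic energy between the minima at the two ends of the path at ωB97M-V/def2-TZVP//B3LYP-D3(BJ)/def2-SVP in the gas phase. The blind forecast of 0.0 kcal/mol for the reaction energy in electronic energy between the separate, relaxed molecules of the two sides at ωB97M-V/def2-TZVP//B3LYP-D3(BJ)/def2-SVP in the gas phase is exactly the calculated value and counts as a hit.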